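A: On seeing the structures, the forecaster thought of an aminooxy group hopping along a chain of carbon and nitrogen atoms. Here is the labelled reactant, `[H]/N=[C:5](\[N:7]=[C:4](N)N)[O:1]N`, and the labelled product, `N=[C:5]=[N:7][C:4](N)(N)[O:1]N`.

B: Read the drawing to me, please.

A: O1 carries an amino group and sits on C5. C5 also bears an imine nitrogen and is joined to N7. N7 is joined to C4, and C4 carries two amino groups. In this step C5-O1 breaks and C4-O1 forms. C4-N7 drops to a single bond, and C5-N7 rises to a double bond.

B: So O1, C5, N7 and C4 close a ring of four atoms at the transition state. What did the forecaster make of that ring?

A: The forecaster judged such a ring to be geometrically awkward. It reasoned that the lone pair on oxygen would have trouble reaching the carbon that receives it. The barrier was expected to lie above those of bond rotations or proton shifts, but it was expected to stay below the cost of tearing the carbon-oxygen bond apart homolytically.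

B: And the two amino groups on the receiving carbon?

A: The forecaster argued that they would donate into that carbon and make it a poor electrophile. It reasoned that the incoming oxygen would have to fight this donation, which should push the barrier up.

B: How was the transition state placed along the path?

A: The forecaster thought that the reactant would give up its conjugation for a cumulene and a saturated carbon. It concluded that the step should be uphill, so the transition state should look like the product. The new bond to oxygen was expected to be already fairly short, and the old one was expected to be considerably stretched.

B: Now the calculation. Begin with the geometry.

A: The saddle point of the calculation has C4-O1 at 1.98 Å and C5-O1 at 1.98 Å at the transition state. For reference, the old bond starts as C5-O1 at 1.39 Å at the reactant end of the path, and the new one ends as C4-O1 at 1.45 Å at the product end of the path.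

B: How far have the bonds changed there? State your measure.

A: A note on terms: by bond order is meant the Wiberg bond order in the IAO basis, by charge the IAO charge, at B3LYP-D3(BJ)/def2-SVP. The calculation gives a bond order of 0.35 for C4-O1 at the transition state and a bond order of 0.30 for C5-O1. In terms of progress, C4-O1 stands at 40% of its change in bond order, and C5-O1 stands at 71% of its change in bond order.

B: And the two carbon-nitrogen bonds of the ring?

A: The calculation gives a bond order of 1.06 for C4-N7 and a bond order of 1.65 for C5-N7.

B: What happens on the migrating oxygen?

A: The calculation puts -0.29 e on O1 at the reactant end of the path and -0.47 e on O1 at the transition state.

B: Is there any stop on the way?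

A: According to the calculation, the path runs in one stage.

B: Then the energies. Convention, please.

A: Throughout, energies are given in electronic energy at ωB97M-V/def2-TZVP//B3LYP-D3(BJ)/def2-SVP in the gas phase, unless something else is named, and a barrier is counted from the minimum at the reactant end of the path. The calculation gives a 51.8 kcal/mol barrier in electronic energy above the minimum at the reactant end of the path at ωB97M-V/def2-TZVP//B3LYP-D3(BJ)/def2-SVP in the gas phase.

B: And the two ends against each other?

A: The calculation gives a reaction energy of 21.3 kcal/mol in electronic energy between the minima at the two ends of the path at ωB97M-V/def2-TZVP//B3LYP-D3(BJ)/def2-SVP in the gas phase.

B: Go through the verdicts, item by item. The height of the climb?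

A: On the barrier: the blind forecast of 37.0 kcal/mol for the barrier in electronic energy above the minimum at the reactant end of the path at ωB97M-V/def2-TZVP//B3LYP-D3(BJ)/def2-SVP in the gas phase came out 14.8 kcal/mol too low.

B: The place of the saddle point?

A: For the average progress, the two forming and breaking bonds have made 55% of their change in bond order on average at the transition state. On the position: the blind forecast that the transition state would be late does not hold: this is a central transition state.

B: The forming bond?

A: On C4-O1: the blind forecast of 1.80 Å for C4-O1 at the transition state came out 0.18 Å too short.

B: The breaking bond?

A: On C5-O1: the forecast of 1.90 Å for C5-O1 came out 0.08 Å too short, which counts as a hit.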